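Notes to self on one fragmentation step, `N[C:3](N)(C[C:9](O)=[O:7])[C:1](=O)[NH2:5]>>N[C:3]1(N)C[C:9]1(O)[OH:7].O=[C:1]=[NH:5]`. The forecaster could see the drawn structures, the list of bonds that change, and the setting of the calculation; it saw no energy, no length and no bond order.

What the drawings say. The reactant `[NH2:5][C:1](=O)[C:3](N)(N)C[C:9](=[O:7])O` has a central carbon C3 that carries two amino groups, the primary amide group through C1, and a methylene group that leads to the acid carbon C9. On the product side stand `N[C:3]1(N)C[C:9]1(O)[OH:7]` and `[NH:5]=[C:1]=O`. C3-C1 breaks and N5-H5 breaks. C3-C9 forms, which closes a three-membered ring, and O7-H5 forms, which leaves C9 with two hydroxyl groups. The reacting atoms C3, C1, N5, H5, O7 and C9 form a ring of six atoms at the transition state.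

Now the reasoning from the structures alone. The forecaster judged C3-C1 to be an ordinary single bond that the two amino groups on C3 would weaken only slightly. It reasoned that closing a small ring would be costly and that C9 would give up the conjugation of the acid group. The forecaster thought O7 poorly placed to take H5, so it expected an awkward transfer geometry. The forecaster concluded that the barrier should be very high. It also expected the two products to lie well above the open reactant in energy. The forecaster inferred that the transition state should be late, that C3-C1 should be substantially stretched there, and that H5 should have moved a good way toward O7.

On to the computed geometry, starting with the carbon-carbon bond to the amide group. The optimised structures have a C3-C1 distance of 1.56 Å at the reactant end of the path and a C3-C1 distance of 2.32 Å at the transition state. For this length, the forecast of 2.15 Å for C3-C1 was 0.17 Å too short. The amide hydrogen comes next: the calculation finds an N5-H5 distance of 1.01 Å at the reactant end of the path and an N5-H5 distance of 1.54 Å at the transition state. The forecast of 1.30 Å for N5-H5 was 0.24 Å too short. The two new bonds show a C3-C9 distance of 1.93 Å and an O7-H5 distance of 1.04 Å.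

How far has each bond come at the saddle point? A convention is needed for that: bond orders are Wiberg bond orders in the IAO basis and charges are IAO charges, at B3LYP-D3(BJ)/def2-SVP. For the two bonds that break, C3-C1 has made 69% of its change in bond order at the transition state, and N5-H5 has made 75% of its change in bond order. For the two that form, C3-C9 has made 45% of its change in bond order, and O7-H5 has made 75% of its change in bond order. Over all of them, on average the four forming and breaking bonds stand at 66% of their change in bond order. As to where the saddle point lies on the path, the blind forecast that the transition state would be late holds: the saddle point is late.

Energies at the end, with their convention: what follows is electronic energy at ωB97M-V/def2-TZVP on geometries from B3LYP-D3(BJ)/def2-SVP in the gas phase wherever nothing else is named, with each barrier counted from the minimum at the reactant end of the path. The two ends of the path are separated by a reaction energy in electronic energy between the minima at the two ends of the path at ωB97M-V/def2-TZVP//B3LYP-D3(BJ)/def2-SVP in the gas phase that comes to 44.2 kcal/mol. The climb itself comes out as an 82.1 kcal/mol barrier in electronic energy above the minimum at the reactant end of the path at ωB97M-V/def2-TZVP//B3LYP-D3(BJ)/def2-SVP in the gas phase. Verdict on the height: the blind forecast of 58.0 kcal/mol for the barrier in electronic energy above the minimum at the reactant end of the path at ωB97M-V/def2-TZVP//B3LYP-D3(BJ)/def2-SVP in the gas phase was 24.1 kcal/mol too low.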